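`C[C:6]#[N+:3][CH-:10][C:4](C#N)=[C:8](C)[CH3:5]>>C/[CH:6]=[N:3]/[CH:10]=[C:4](/C#N)[C:8](C)=[CH2:5]`

`CC(=O)O[C:4]([CH-:10][N+:3]#[C:6]C)=[C:8](C)[CH3:5]>>CC(=O)O/[C:4](=[CH:10]/[N:3]=[CH:6]/C)[C:8](C)=[CH2:5]`

Read from left to right, both reactions drawn here are of one class: each is a [1,6] shift of hydrogen from a methyl group, cis to the dipole on the far carbon of the vinyl group, to the nitrile carbon of a C-vinyl nitrile ylide, giving a 2-azatriene.

The single change between the cyano member and the acetoxy member is the group on C4: a cyano group, joined through its carbon, in the cyano member, and an acetoxy group, joined through an oxygen, in the acetoxy member. Reading along the chain of either starting molecule, C6 carries a methyl group and is triply bonded to N3, which has the formal plus charge. N3 is joined to C10, a carbon with one hydrogen and the formal minus charge. C10 is joined to C4, and C4 is doubly bonded to C8, which carries two methyl groups. C5 is the carbon of one of these, and H5 is one of its hydrogens. In both members the H5-C5 bond breaks and the H5-C6 bond forms. C5-C8 rises to a double bond, C4-C10 rises to a double bond and C8-C4 drops to a single bond. The varied group stands on neither C5 nor C6: C4 lies two bonds from C5 and three from C6. Each product is an open chain with a methylene end at C5, and C6 now holds the former H5, its methyl group and a double bond to N3.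

Both members' barriers are counted from the reactant at its lowest located minimum; at 1.0 kcal/mol or less a gap counts as too close to call; the energies in both media rest on the geometries optimised in the gas phase; every barrier below is an electronic energy at B3LYP-D3(BJ)/def2-SVP.

In the gas phase the barrier is 12.1 kcal/mol for the cyano member and 13.0 kcal/mol for the acetoxy member: the two lie 0.9 kcal/mol apart, too close to call.

In a conductor-like polarizable continuum model of toluene the calculation gives 12.2 kcal/mol for the cyano member and 13.8 kcal/mol for the acetoxy member, a gap of 1.6 kcal/mol with the cyano member as the lower.

Between the gas phase and the conductor-like model of toluene the two barriers move by +0.1 kcal/mol (the cyano member) and +0.8 kcal/mol (the acetoxy member); the gap, the acetoxy member's barrier less the cyano member's, goes from +0.9 kcal/mol to +1.6 kcal/mol: a move of 0.7 kcal/mol.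

Over 123 counted pairs, made of 113 reactions of this class, the same change of medium moves a barrier by 0.6 kcal/mol in the median and a pair's gap by 0.1 kcal/mol, sizes without sign; eight of ten gaps move by 0.3 kcal/mol or less; taken over the 40 pairs whose gap is called in the gas phase: the same order in the conductor-like model of toluene in 35, the other order in none, too close to call in 5; this pair is among those counted.

With a further pair of the class in view, carry the gap over from the gas phase to the conductor-like model of toluene unchanged and allow 0.3 kcal/mol, which covers eight cases of ten; against a gap's 0.1 kcal/mol, a barrier's own median move is 0.6 kcal/mol: twice as much or more; these numbers are on the change of medium alone, not on how true the continuum model is.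

This pair's gap moves by 0.7 kcal/mol, beyond the allowance of 0.3 kcal/mol; the order of the two is too close to call in the gas phase and called in the conductor-like model of toluene, with the cyano member the lower.

How often such an estimate holds was counted on some computed cases of the class; for further cases it may hold less often.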